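Six reacting atoms close a ring at the saddle point, and that ring is where I start. I need the structures to name its atoms: `CC[C:4]#[N:5].C[NH:7][CH2:2][CH3:6]>>[CH2:6]=[CH2:2].CC/[C:4](=[N:5]/[H])[NH:7]C`. I walk through them one at a time. N7 carries a methyl group and is bonded to C2. C2 is bonded to C6, and C6 holds H6. In the other molecule, C4 and N5 are the two atoms of the cyano group, and C4 carries an ethyl group. At the saddle point the ring runs N7, C4, N5, H6, C6, C2 and back to N7.

Now the changes. N7-C4 forms. H6-N5 forms. C6-H6 breaks. C2-N7 breaks. C4-N5 drops to a double bond. C2-C6 rises to a double bond. That is two bonds formed and two broken in the same step. The two carbons leave as `C=C`, and the rest ends up as `[H]/N=C(/CC)NC`.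

The saddle point and the minima on both sides were optimised at B3LYP-D3(BJ)/def2-SVP. Every other level is a single point on those structures. I have three questions. How high is the barrier at the level of the geometry? What does each single point give? How far does each one stand from that starting number?

What follows is electronic energy at B3LYP-D3(BJ)/def2-SVP in the gas phase wherever nothing else is named, with each barrier counted from the separated molecules. I begin with the geometry's own level, where the step has a 61.2 kcal/mol barrier in electronic energy above the separated molecules at B3LYP-D3(BJ)/def2-SVP in the gas phase. I keep the structures and take the first single point, which gives a 68.7 kcal/mol barrier in electronic energy above the separated molecules at B3LYP/def2-SVP//B3LYP-D3(BJ)/def2-SVP in the gas phase. Next I change functional and basis set in one move. That single point gives a 68.9 kcal/mol barrier in electronic energy above the separated molecules at M06-2X/def2-TZVP//B3LYP-D3(BJ)/def2-SVP in the gas phase. One level remains, and it gives a 69.0 kcal/mol barrier in electronic energy above the separated molecules at ωB97M-V/def2-TZVP//B3LYP-D3(BJ)/def2-SVP in the gas phase.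

Now the two ends of the equation. How do the separated products stand against the separated reactants? The geometry's own level yields a reaction energy in electronic energy between the separate, relaxed molecules of the two sides at B3LYP-D3(BJ)/def2-SVP in the gas phase that comes to 5.0 kcal/mol. The first single point yields a reaction energy in electronic energy between the separate, relaxed molecules of the two sides at B3LYP/def2-SVP//B3LYP-D3(BJ)/def2-SVP in the gas phase that comes to 6.3 kcal/mol. Next stands a reaction energy in electronic energy between the separate, relaxed molecules of the two sides at M06-2X/def2-TZVP//B3LYP-D3(BJ)/def2-SVP in the gas phase that comes to 8.2 kcal/mol. The last entry is a reaction energy in electronic energy between the separate, relaxed molecules of the two sides at ωB97M-V/def2-TZVP//B3LYP-D3(BJ)/def2-SVP in the gas phase that comes to 7.7 kcal/mol.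

Back to the barrier, and to my third question. I take the levels in the same order. For the first single point, going from B3LYP-D3(BJ)/def2-SVP to B3LYP/def2-SVP//B3LYP-D3(BJ)/def2-SVP, in electronic energy in the gas phase, raises the barrier, counted from the separated molecules, by 7.5 kcal/mol. For the second, going from B3LYP-D3(BJ)/def2-SVP to M06-2X/def2-TZVP//B3LYP-D3(BJ)/def2-SVP, in electronic energy in the gas phase, raises the barrier, counted from the separated molecules, by 7.7 kcal/mol. For the third, going from B3LYP-D3(BJ)/def2-SVP to ωB97M-V/def2-TZVP//B3LYP-D3(BJ)/def2-SVP, in electronic energy in the gas phase, raises the barrier, counted from the separated molecules, by 7.8 kcal/mol.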